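The question is what stands at the reacting atoms of the step `CN(C)c1ccc([C:4]#[C:6][CH2:5][O:1][S:3]C)cc1>>CN(C)c1ccc([C:4]([S@:3](C)=[O:1])=[C:6]=[CH2:5])cc1`, and which bonds are new or gone on the product side. On the reactant side, C4 is a carbon of a triple bond and carries a benzene ring, and that ring bears a dimethylamino group para to C4. C6, the other carbon of the triple bond, carries the methylene carbon C5. Besides its two hydrogens, C5 holds O1, and O1 is bonded to S3, which bears a methyl group. The step drawn here, read from left to right, is a [2,3]-sigmatropic rearrangement of a propargylic sulfenate to an allenyl sulfoxide. The reactant is thus a sulfenate ester with its oxygen on the propargylic methylene carbon, and C4 and S3 share no bond in it. The product is an allene with the carbon sequence C4, C6, C5. Its end C5 is a methylene carbon with two hydrogens, its centre C6 bears no substituent, and its other end C4 bears the benzene ring and the sulfoxide sulfur. S3 carries the methyl group, C4 and O1, and it is drawn with a defined configuration, which the reactant's sulfur lacks. One bond is new: C4-S3 forms. One bond is gone: C5-O1 breaks. C6-C5, single in the reactant, rises to a double bond. O1-S3 rises to a double bond too. C4-C6, triple on the left, is drawn double on the right. At the transition state, C4, C6, C5, O1 and S3 form a ring of five atoms. All energies are electronic energies in the gas phase; reaction energies are differences between the reactant and the product, each at its lowest located minimum; the two levels differ in how the energy is computed, not in the structures: the geometries are those of B3LYP-D3(BJ)/def2-SVP. This step's reaction energy reads 8.2 kcal/mol at B3LYP-D3(BJ)/def2-SVP and -4.0 kcal/mol at B3LYP-D3(BJ)/def2-TZVP; the shift is -12.2 kcal/mol; the reaction energy's sign turns between the two levels. Among the 89 steps counted for this class, shifts run from -12.8 kcal/mol to -11.3 kcal/mol in eight cases of ten, with a median of -11.8 kcal/mol; among those counted, this step lies inside that span. On a further step of the class, its reaction energy at B3LYP-D3(BJ)/def2-SVP less 11.8 kcal/mol stands for the one at B3LYP-D3(BJ)/def2-TZVP, allowing 1.0 kcal/mol (how far that span reaches from its median); the margin is on the shift between the two levels alone, not on how accurate either level is. Applied to this step, the rule turns 8.2 kcal/mol into -3.6 kcal/mol (less 11.8 kcal/mol), where B3LYP-D3(BJ)/def2-TZVP gives -4.0 kcal/mol; the difference, 0.4 kcal/mol, is inside the margin.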